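Student: Here is the step, `C[C:4](CC#N)=[CH2:8].Fc1c(F)c(F)c([C:7](=[O:2])[O:9][OH:5])c(F)c1F>>C[C@@:4]1(CC#N)[CH2:8][O:5]1.Fc1c(F)c(F)c([C:7]([OH:2])=[O:9])c(F)c1F`; how far along its path does the saddle point lie, and does this step go with its class?

Tutor: Three bonds have to be made: C8-O5, C4-O5 and H5-O2. Two have to be broken: O5-H5 and O5-O9. As drawn, from left to right, this step is an epoxidation of an alkene by a peracid (the Prilezhaev reaction).

Let us go through the partners as drawn. The alkene `C[C:4](CC#N)=[CH2:8]` has its double bond between C4 and C8. C8 is a methylene end, with two hydrogens and no other group. C4 carries two groups: a methyl group and a cyanomethyl group, which is a methylene joined to a cyano group. The peracid `Fc1c(F)c(F)c([C:7](=[O:2])[O:9][OH:5])c(F)c1F` holds the chain C7, O9, O5, H5. C7 is the carbonyl carbon, double-bonded to O2 and single-bonded to O9; O9 is joined to O5, and O5 holds H5. C7 is also attached to a benzene ring, and each of the five remaining ring carbons bears a fluorine atom. Two of these fluorine atoms stand on the ring carbons next to the one that bears C7.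

Now read the change atom by atom. O5 parts from O9 and from H5 and ends up bonded to both C4 and C8. C4 and C8 stay joined, and C8-C4 drops to a single bond. The epoxide `C[C@@:4]1(CC#N)[CH2:8][O:5]1` has a three-membered ring of two carbons and one oxygen. In it, C4 bears the methyl and cyanomethyl groups, and C8 is a ring methylene.

H5 passes from O5 to O2, and O2, the carbonyl oxygen of the peracid, becomes the hydroxyl oxygen of the acid `[O:9]=[C:7]([OH:2])c1c(F)c(F)c(F)c(F)c1F`. C7-O2 drops to a single bond. O9, which linked C7 to O5, becomes the carbonyl oxygen of that acid, and O9-C7 rises to a double bond. Of the three oxygens on the peracid's functional group, O5 goes to the alkene, while O2 and O9 stay on C7. C7 itself forms and breaks no bond: it keeps O2, O9 and its ring carbon throughout, with the double bond drawn to O2 in the peracid and to O9 in the acid. The fluorine atoms and the cyano group keep all of their bonds in this step.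

A bond's progress is the share made of its change in Wiberg bond order from end to end of the path; the energies, electronic, in the gas phase, at B3LYP-D3(BJ)/def2-SVP, count from the complex of the two partners. This step's barrier is 16.9 kcal/mol and its reaction energy -58.7 kcal/mol. The saddle point has C8-O5 at 2.07 Å (bond order 0.32), C4-O5 at 2.12 Å (bond order 0.25), H5-O2 at 1.64 Å (bond order 0.15), O5-H5 at 1.01 Å (bond order 0.72) and O5-O9 at 1.83 Å (bond order 0.52). 26%: so far, on the mean, the several forming and breaking bonds have come at the saddle point; over 176 steps of the class, computed alike, the median is 27%, and the middle eight tenths run from 23% to 31%: this step lies inside that span. Halved at the median of their reaction energies, -53.6 kcal/mol, these steps show a median of 27% at the saddle points of the more downhill half and of 29% in the other half: in this class the bonds have come less far at the saddle points of the more downhill steps; this step is of the more downhill half. From class to class: of the 116 classes computed alike, the third whose median reaction energies are the most downhill (-107.7 kcal/mol to -31.9 kcal/mol) has its classes' saddle points at a median of 27%, the middle third 40%, the third at the uphill end (-6.0 kcal/mol to +37.8 kcal/mol) 51%; this step's class, at -53.6 kcal/mol, is of the first third; for related steps textbooks know this direction, the more downhill the earlier the saddle point, as the Hammond postulate. Eight of ten or more of the steps of this step's class keep within 4 points of its median; allow for as much on a next step of the class; less far the more downhill that next step is.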